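`CC[C:5]#[N+:6][N-:7]c1ccccc1.C[C:8]#[CH:9]>>CC[c:5]1[n:6][n:7](-c2ccccc2)[cH:9][c:8]1C`

`CC[C:5]#[N+:6][N-:7]c1ccccc1.CO[C:8]#[CH:9]>>CC[c:5]1[n:6][n:7](-c2ccccc2)[cH:9][c:8]1OC`

Taken from left to right as drawn, the one reaction is a 1,3-dipolar cycloaddition of a nitrile imine to an alkyne and so is the other.

The single change between the two structures is the group on C8: a methyl group in the methyl member, a methoxy group in the methoxy member, bonded to C8 through its oxygen. On the left-hand side of each reaction stand two separate molecules. One is the same in both members: an ethyl group sits on C5, C5 is triply bonded to N6, N6 is bonded to N7, and N7 carries a phenyl ring; N6 bears a formal positive charge and N7 a formal negative one. The other is an alkyne with a triple bond between C8 and C9 and a hydrogen on C9. On the right-hand side stands one molecule with a five-membered ring, running C5, N6, N7, C9, C8 and back to C5. For both members the right-hand side has two bonds that the left-hand side lacks: C5-C8 and N7-C9 are new bonds. Gone from the drawing are the two triple bonds, C5-N6 and C8-C9, each now a ring bond between the same atoms, and the two formal charges. On the left-hand side the changed group sits on C8, itself an atom of the alkyne triple bond. On the right-hand side it sits on C8 again, an atom of the new bond C5-C8 and next to C9, which carries the new bond N7-C9. In the methoxy member the oxygen stands on C8, and the group's methyl carbon one atom further off.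

The four reaction energies are computed at B3LYP-D3(BJ)/def2-SVP for the gas phase; structures are not part of the comparison: reactants and products are those of B3LYP-D3(BJ)/def2-SVP, and so are the harmonic frequencies; both reaction energies are defined alike: the difference between the separate, relaxed molecules of the two sides, with the left-hand side subtracted; lower means more negative or less positive, and a lower member is named only where the two differ by more than 1.0 kcal/mol; zero-point correction means adding, for each molecule, the energy that its harmonic vibrations keep at absolute zero.

In electronic energy the methyl member shows a reaction energy of -104.6 kcal/mol, the methoxy member one of -111.3 kcal/mol, so that the methoxy member lies 6.7 kcal/mol lower.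

Taken in the zero-point-corrected energy, the reaction energy is -99.0 kcal/mol in the methyl member's case and -105.7 kcal/mol in the methoxy member's, so that the methoxy member lies 6.7 kcal/mol lower.

The methoxy member's reaction energy less the methyl member's equals the energy of an exchange on paper, in which the methoxy member's reaction runs forwards and the methyl member's backwards.

Between electronic energy and the zero-point-corrected energy the shifts in reaction energy are +5.6 kcal/mol for the methyl member, +5.6 kcal/mol for the methoxy member; the difference is -6.7 kcal/mol both times: unchanged to the tenth.

Within the class (114 counted pairs from 136 reactions), a pair's difference changes by a median of 0.2 kcal/mol, against 5.7 kcal/mol for a reaction energy alone, both as sizes; in eight pairs out of ten the change is 0.3 kcal/mol or less; ranking is possible in electronic energy for 87 pairs: in the zero-point-corrected energy the ranking comes out the same in 86, opposite in none, too close to call in 1; this pair is part of that count.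

On a further pair from this class, estimate the difference in the zero-point-corrected energy by the one in electronic energy; eight times out of ten the two lie within 0.3 kcal/mol; of the 87 ranked pairs the ranking survives in 86; the 0.2 kcal/mol of a difference compares with 5.7 kcal/mol for a reaction energy on its own: at least double; the accuracy of the harmonic treatment is not what these counts test.

In this pair the difference is the same to the tenth at both settings, within the rule's 0.3 kcal/mol; and the methoxy member keeps the lower reaction energy from electronic energy to the zero-point-corrected energy.

How often such an estimate holds was counted on some computed cases of the class; for further cases it may hold less often.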